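`[CH2:7]=[O+:2][O-:5].CSc1ccc([CH:1]=[CH2:4])cc1>>CSc1ccc([C@@H:1]2[O:5][O:2][CH2:7][CH2:4]2)cc1`

`[CH2:7]=[O+:2][O-:5].CN(C)C(=O)[CH:1]=[CH2:4]>>CN(C)C(=O)[C@H:1]1[O:5][O:2][CH2:7][CH2:4]1`

One class holds both reactions shown: taken from left to right as drawn, either one is a 1,3-dipolar cycloaddition of a carbonyl oxide to an alkene.

Same in the 4-(methylthio)phenyl member and the dimethylcarbamoyl member: the left-hand side holds two molecules, the carbonyl oxide and an alkene. In the carbonyl oxide, the methylene carbon C7 is doubly bonded to O2, which carries a formal plus charge and is singly bonded to O5, which carries a formal minus charge. In the alkene, the double bond joins C1, which bears the group, to the methylene carbon C4. The right-hand side holds one uncharged molecule: a five-membered ring running C1, O5, O2, C7, C4 and back to C1. Two bonds form: C7-C4 and O5-C1. C7-O2 drops to a single bond. C4-C1 drops to a single bond. The one group that changes sits directly on C1, on both sides: an alkene carbon on the left, a ring carbon on the right. In the 4-(methylthio)phenyl member, a benzene ring is attached to C1. Its sulfur sits further off, at the para position. In the dimethylcarbamoyl member, C1 bears a carbonyl carbon, which in turn bears a dimethylamino nitrogen.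

For both members the reaction energy is taken between the separate, relaxed molecules of the two sides, right-hand side less left-hand side; lower means more negative or less positive, and a lower member is named only where the two differ by more than 1.0 kcal/mol; the reaction energies compared are electronic ones, for the gas phase; at neither level is a structure relaxed again: reactants and products stand as optimised at B3LYP-D3(BJ)/def2-SVP.

The 4-(methylthio)phenyl member's reaction energy at M06-2X/def2-TZVP amounts to -69.8 kcal/mol, the dimethylcarbamoyl member's to -72.3 kcal/mol; the difference comes to 2.5 kcal/mol, and the lower value belongs to the dimethylcarbamoyl member.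

Taken at ωB97M-V/def2-TZVP, the reaction energy is -70.0 kcal/mol in the 4-(methylthio)phenyl member's case and -72.0 kcal/mol in the dimethylcarbamoyl member's: a difference of 2.0 kcal/mol, and the dimethylcarbamoyl member lies lower.

On paper, the dimethylcarbamoyl member's reaction forwards and the 4-(methylthio)phenyl member's backwards add up to an exchange, whose energy is the dimethylcarbamoyl member's reaction energy less the 4-(methylthio)phenyl member's.

The 4-(methylthio)phenyl member's reaction energy shifts by -0.2 kcal/mol between M06-2X/def2-TZVP and ωB97M-V/def2-TZVP; the dimethylcarbamoyl member's shifts by +0.3 kcal/mol; with its sign, the difference is -2.5 kcal/mol before and -2.0 kcal/mol after the change, 0.5 kcal/mol apart.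

For 196 pairs from 175 reactions of the class, the median sizes are 0.3 kcal/mol for the shift of a reaction energy and 0.3 kcal/mol for the change of a difference; in eight pairs out of ten the change stays at 0.5 kcal/mol or less; for the 128 pairs that can be ranked at M06-2X/def2-TZVP, the ranking at ωB97M-V/def2-TZVP is the same in 121, reversed in none and too close to call in 7; that count includes this pair.

For one more pair from the class, the difference at M06-2X/def2-TZVP serves as the estimate at ωB97M-V/def2-TZVP, to within 0.5 kcal/mol eight times out of ten; the ranking is kept in 121 of 128 ranked pairs; single reaction energies are shifted no more than differences in this class: 0.3 kcal/mol against 0.3 kcal/mol in the median; the counts compare one setting with the other and give no verdict on either level.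

This pair's own difference changes by 0.5 kcal/mol between the two settings, within the rule's 0.5 kcal/mol; the ranking is the same both times: the dimethylcarbamoyl member lies lower at M06-2X/def2-TZVP and at ωB97M-V/def2-TZVP.

How often such an estimate holds was counted on some computed cases of the class; for further cases it may hold less often.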